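`C[C:3](C)=[S+:6][O-:7].[CH2:9]=[CH2:8]>>C[C:3]1(C)[S:6][O:7][CH2:8][CH2:9]1` is the methyl member, `[CH2:3]=[S+:6][O-:7].[CH2:9]=[CH2:8]>>[CH2:3]1[S:6][O:7][CH2:8][CH2:9]1` the hydrogen member. The two reactions shown share their class: either one, taken from left to right as drawn, is a 1,3-dipolar cycloaddition of a sulfine (a thiocarbonyl oxide) to an alkene.

Same partner on the left in both: the alkene, two methylene ends C8 and C9 joined by a double bond. Beside it stands the sulfine, where C3 is double-bonded to S6, S6 carries the positive charge and O7, bonded to S6, the negative one. On the right of each reaction there is one neutral molecule, a five-membered ring running C3, S6, O7, C8, C9. New in it are two bonds: C3-C9 forms and O7-C8 forms. C3-S6 drops to a single bond, and C9-C8 drops to a single bond; the charges on S6 and O7 are gone. The one change between members sits on C3: the methyl member has two methyl groups there, the hydrogen member two hydrogens. C3 is itself an atom whose bonds change, and it carries that pair on the left and in the ring on the right.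

Both reaction energies are defined alike: the difference between the separate, relaxed molecules of the two sides, with the left-hand side subtracted; what is compared throughout is the electronic reaction energy at B3LYP-D3(BJ)/def2-SVP; structures are not part of the comparison: reactants and products are the gas-phase ones in both media; lower means more negative or less positive, and a lower member is named only where the two differ by more than 1.0 kcal/mol. The methyl member has a reaction energy of -39.4 kcal/mol in the gas phase, the hydrogen member one of -46.7 kcal/mol: the hydrogen member is lower in reaction energy by 7.3 kcal/mol. The methyl member's reaction energy in a conductor-like polarizable continuum model of acetonitrile amounts to -36.6 kcal/mol, the hydrogen member's to -44.7 kcal/mol; the two differ by 8.1 kcal/mol, with the hydrogen member the lower. Run the hydrogen member's reaction forwards and the methyl member's backwards, on paper: the energy of that exchange is the hydrogen member's reaction energy less the methyl member's. The step from the gas phase to the conductor-like model of acetonitrile changes the reaction energy of the methyl member by +2.8 kcal/mol and that of the hydrogen member by +2.0 kcal/mol; the difference reads -7.3 kcal/mol in the gas phase and -8.1 kcal/mol in the conductor-like model of acetonitrile and so changes by 0.8 kcal/mol. For 480 pairs from 376 reactions of the class, by size, reaction energies shift by 3.4 kcal/mol in the median and differences change by 0.6 kcal/mol; eight in ten differences change by no more than 1.1 kcal/mol; of 374 pairs with a lower member in the gas phase, that member is still the lower in the conductor-like model of acetonitrile in 338, the other one in none, and the call is too close in 36; this pair is part of that count. Given a further pair from this class, estimate the difference in the conductor-like model of acetonitrile by the one in the gas phase; eight times out of ten the two lie within 1.1 kcal/mol; the ranking is kept in 338 of 374 ranked pairs; the 0.6 kcal/mol of a difference compares with 3.4 kcal/mol for a reaction energy on its own: at least double; the counts compare one setting with the other and give no verdict on the continuum model. This pair: a change of 0.8 kcal/mol in the difference, within the 1.1 kcal/mol that covers eight pairs in ten; and the hydrogen member keeps the lower reaction energy from the gas phase to the conductor-like model of acetonitrile.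

How often such an estimate holds was counted on some computed cases of the class; for further cases it may hold less often.

Oxidised sulfur needs a larger basis than def2-SVP. On the same geometries the more reliable ωB97M-V/def2-TZVP gives gas-phase reaction energies of -31.7 kcal/mol for the methyl member and -36.9 kcal/mol for the hydrogen member.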